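`CC(=O)[CH:3]=[N+:6]=[N-:1].c1ccc(CC[C:8]#[CH:7])cc1`

We have an acetyl group sitting on C3, the carbon end of the diazo unit, and a phenylethyl chain on C8, the inner carbon of the terminal alkyne, with a hydrogen on C7: `CC(=O)[CH:3]=[N+:6]=[N-:1].c1ccc(CC[C:8]#[CH:7])cc1>>CC(=O)[C@@H:3]1[N:6]=[N:1][CH:7]=[C:8]1CCc1ccccc1`. Reading across the arrow, C3-C8 forms and N1-C7 forms, and a ring of five atoms closes on C3, N6, N1, C7 and C8. In the product C3 is a saturated ring carbon that still bears its hydrogen and the acetyl group.

As drawn, from left to right, this step is a 1,3-dipolar cycloaddition of a diazo compound to an alkyne.

How high should this climb be? The forecaster reasoned that the acetyl group lowers the frontier orbitals of the dipole and makes C3 more electrophilic. It judged the pairing with the alkyl-substituted alkyne reasonable but not strong, and it expected the barrier to stay clear of the low end. As for the overall energy change, the forecaster expected the two new sigma bonds to outweigh the cost of one pi bond of the alkyne and of the cumulated dipole. It reasoned that the saturated C3 would limit the gain, but that the cycloadduct would still lie below the reactants.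

Now we go to the calculation, and the saddle point we take is the one with the acetyl carbonyl group s-trans to the reacting C3-N6 double bond. For the whole board, the setting, unless another is named: electronic energy, ωB97M-V/def2-TZVP//B3LYP-D3(BJ)/def2-SVP, the gas phase, with a barrier measured from the separated molecules.

The calculation gives a barrier of 16.1 kcal/mol in electronic energy above the separated molecules at ωB97M-V/def2-TZVP//B3LYP-D3(BJ)/def2-SVP in the gas phase. The blind forecast of 20.0 kcal/mol for the barrier in electronic energy above the separated molecules at ωB97M-V/def2-TZVP//B3LYP-D3(BJ)/def2-SVP in the gas phase came out 3.9 kcal/mol too high.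

Let us walk through the kinds of energy on this same saddle point. With zero-point energy we reach a barrier of 17.4 kcal/mol in electronic energy with zero-point energy above the separated molecules at ωB97M-V/def2-TZVP//B3LYP-D3(BJ)/def2-SVP in the gas phase. The enthalpy of activation is the heat content of the saddle point minus that of the separated molecules, with vibrational energy included. Enthalpy brings us to a barrier of 16.8 kcal/mol in enthalpy above the separated molecules at ωB97M-V/def2-TZVP//B3LYP-D3(BJ)/def2-SVP in the gas phase. Free energy opens with a barrier of 31.7 kcal/mol in free energy (harmonic, 1 atm) above the separated molecules at ωB97M-V/def2-TZVP//B3LYP-D3(BJ)/def2-SVP in the gas phase. Treating the low modes differently, we write a barrier of 31.9 kcal/mol in free energy (low modes after Grimme, 1 atm) above the separated molecules at ωB97M-V/def2-TZVP//B3LYP-D3(BJ)/def2-SVP in the gas phase. Changing the standard state gives a barrier of 29.8 kcal/mol in free energy (harmonic, 1 M) above the separated molecules at ωB97M-V/def2-TZVP//B3LYP-D3(BJ)/def2-SVP in the gas phase. With both changes we have a barrier of 30.1 kcal/mol in free energy (low modes after Grimme, 1 M) above the separated molecules at ωB97M-V/def2-TZVP//B3LYP-D3(BJ)/def2-SVP in the gas phase.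

Next we keep the structures and change the method. Level after level on the same structures (the saddle point and the minima on both sides, from B3LYP-D3(BJ)/def2-SVP), the barrier in electronic energy above the separated molecules in the gas phase reads 11.2 kcal/mol at B3LYP-D3(BJ)/def2-SVP, 15.4 kcal/mol at M06-2X/6-311+G(d,p), 13.4 kcal/mol at M06-2X/6-31G(d), 18.4 kcal/mol at ωB97X-D/def2-TZVP and 16.1 kcal/mol at ωB97M-V/def2-TZVP. Taking the geometry's own level as the reference, from B3LYP-D3(BJ)/def2-SVP to M06-2X/6-31G(d)//B3LYP-D3(BJ)/def2-SVP the barrier, counted from the separated molecules, rises by 2.2 kcal/mol; both barriers are in electronic energy in the gas phase. Likewise, from B3LYP-D3(BJ)/def2-SVP to M06-2X/6-311+G(d,p)//B3LYP-D3(BJ)/def2-SVP the barrier, counted from the separated molecules, rises by 4.2 kcal/mol; both barriers are in electronic energy in the gas phase. And from B3LYP-D3(BJ)/def2-SVP to ωB97X-D/def2-TZVP//B3LYP-D3(BJ)/def2-SVP the barrier, counted from the separated molecules, rises by 7.2 kcal/mol; both barriers are in electronic energy in the gas phase.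

Last come the continuum media. Going from the gas phase to a conductor-like polarizable continuum model of toluene at B3LYP-D3(BJ)/def2-SVP, in electronic energy, raises the barrier, counted from the separated molecules, by 2.3 kcal/mol, and going from the gas phase to the SMD (solvation model based on density) continuum model of toluene at B3LYP-D3(BJ)/def2-SVP, in electronic energy, raises the barrier, counted from the separated molecules, by 2.6 kcal/mol. Similarly, going from the gas phase to a conductor-like polarizable continuum model of acetonitrile at B3LYP-D3(BJ)/def2-SVP, in electronic energy, raises the barrier, counted from the separated molecules, by 4.3 kcal/mol, and going from the gas phase to the SMD (solvation model based on density) continuum model of acetonitrile at B3LYP-D3(BJ)/def2-SVP, in electronic energy, raises the barrier, counted from the separated molecules, by 4.1 kcal/mol.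

Where does the step lead? The path closes on a reaction energy that comes to -43.4 kcal/mol in electronic energy between the minima at the two ends of the path at ωB97M-V/def2-TZVP//B3LYP-D3(BJ)/def2-SVP in the gas phase. We also note a reaction energy that comes to -39.6 kcal/mol in electronic energy between the minima at the two ends of the path at B3LYP-D3(BJ)/def2-SVP in the gas phase. The board ends with a reaction energy that comes to -51.5 kcal/mol in electronic energy between the separate, relaxed molecules of the two sides at ωB97M-V/def2-TZVP//B3LYP-D3(BJ)/def2-SVP in the gas phase. The blind forecast of -48.0 kcal/mol for the reaction energy in electronic energy between the separate, relaxed molecules of the two sides at ωB97M-V/def2-TZVP//B3LYP-D3(BJ)/def2-SVP in the gas phase came out 3.5 kcal/mol too high.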